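`C1COC([c:3]2[n:5][n:6][cH:9][n:8][n:1]2)O1.[CH:7]#[CH:4]>>C1COC([C@:3]23[N:5]=[N:6][C@H:9]([N:8]=[N:1]2)[CH:7]=[CH:4]3)O1`

`C1COC([c:3]2[n:5][n:6][cH:9][n:8][n:1]2)O1.C[C:7]#[CH:4]>>C[C:7]1=[CH:4][C@:3]2(C3OCCO3)[N:5]=[N:6][C@H:9]1[N:8]=[N:1]2`

The two reactions shown share their class: either one, taken from left to right as drawn, is a Diels-Alder reaction of an azine with an alkyne.

The one change between the two drawings is on C7: it carries a hydrogen atom in the hydrogen member and a methyl group in the methyl member. On the left-hand side of each stand two molecules. One is the azine, a six-membered ring of four nitrogen atoms and two carbon atoms. Its carbons are C3, which carries a dioxolane ring, and C9, which carries a hydrogen atom. The other is the alkyne, with C7 triple-bonded to C4, and C4 carries a hydrogen atom. On the right-hand side stands one molecule, in which C3 and C9 are bridgeheads joined by three bridges of two atoms each: N5 and N6, N1 and N8, C4 and C7. Two bonds form, C9-C7 and C3-C4. C7-C4 drops to a double bond. C9-N8, N1-C3, C9-N6 and N5-C3 each drop to a single bond, while N8-N1 and N6-N5 each rise to a double bond. No two atoms bonded on the left-hand side are parted on the right-hand side. The methyl group sits directly on C7 on both sides, so it stands on an atom whose bonds change, and on the right-hand side that atom is one end of the new bond to C9.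

Two reaction energies within 1.0 kcal/mol of each other are too close to call; otherwise the more negative one is named as the lower; the reaction energies compared are electronic ones, from the single level B3LYP-D3(BJ)/def2-SVP; structures are not part of the comparison: reactants and products are the gas-phase ones in both media; both reaction energies are defined alike: the difference between the separate, relaxed molecules of the two sides, with the left-hand side subtracted.

Taken in the gas phase, the reaction energy is -43.7 kcal/mol in the hydrogen member's case and -41.2 kcal/mol in the methyl member's; the two differ by 2.5 kcal/mol, with the hydrogen member the lower.

In a conductor-like polarizable continuum model of toluene the reaction energy of the hydrogen member is -41.8 kcal/mol and that of the methyl member -39.6 kcal/mol: the hydrogen member is lower in reaction energy by 2.2 kcal/mol.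

The difference, the methyl member's reaction energy less the hydrogen member's, is what a formal exchange would cost or give: the methyl member's reaction forwards together with the hydrogen member's backwards.

The shifts from the gas phase to the conductor-like model of toluene are +1.9 kcal/mol (the hydrogen member) and +1.6 kcal/mol (the methyl member); the difference between the two changes by 0.3 kcal/mol, from +2.5 kcal/mol to +2.2 kcal/mol.

The count for this class covers 100 pairs built from 84 reactions: this change of medium shifts a reaction energy by 1.9 kcal/mol and the difference within a pair by 0.2 kcal/mol, median sizes; in eight pairs out of ten the difference changes by at most 0.4 kcal/mol; a lower member can be named in the gas phase in 82 pairs: in the conductor-like model of toluene the same member is lower in 78, the other in none, and the call is too close in 4; this pair was itself counted for the class.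

Given a further pair from this class, no correction is applied: the difference in the gas phase is taken over in the conductor-like model of toluene, and eight times out of ten that misses by 0.4 kcal/mol or less; the lower member stays the lower in 78 of 82 pairs that can be ranked; a difference changes by 0.2 kcal/mol in the median, a reaction energy on its own shifts by 1.9 kcal/mol: at least twice as much; agreement between the two settings is counted; the accuracy of the continuum model is a separate matter.

Held against that rule, this pair's difference changes by 0.3 kcal/mol, within the rule's 0.4 kcal/mol; and the hydrogen member keeps the lower reaction energy from the gas phase to the conductor-like model of toluene.

How often such an estimate holds was counted on some computed cases of the class; for further cases it may hold less often.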